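Two new bonds have to be made in `CC(=O)[N-:3]/[N+:2](C)=[N:6]/C.CC(=O)O[CH:8]=[CH2:7]>>CC(=O)O[C@H:8]1[N:3](C(C)=O)[N:2](C)[N:6](C)[CH2:7]1`: N6-C7 forms and N3-C8 forms. N6-N2 drops to a single bond and C7-C8 drops to a single bond, while N2-N3 is drawn as a single bond on both sides of the arrow. The step drawn here, read from left to right, is a 1,3-dipolar cycloaddition of an azimine to an alkene. The azimine is `CC(=O)[N-:3]/[N+:2](C)=[N:6]/C`, an open chain of three nitrogen atoms, N3, N2 and N6. N3 stands at one end of the chain and carries the formal negative charge and an acetyl group. N2 is the middle atom; it carries the formal positive charge and a methyl group, and a drawn double bond joins it to N6. N6, at the other end, carries a methyl group. The alkene is `CC(=O)O[CH:8]=[CH2:7]`, vinyl acetate. Its two carbon atoms differ: C7 is a methylene end with two hydrogens, and C8 carries one hydrogen and the oxygen of the acetoxy group. The new bond N6-C7 joins a methyl-bearing nitrogen to this methylene carbon, and the new bond N3-C8 joins the acetyl-bearing nitrogen to the acetoxy-bearing carbon. The product is `CC(=O)O[C@H:8]1[N:3](C(C)=O)[N:2](C)[N:6](C)[CH2:7]1`. Its ring has five atoms, in the sequence N3, N2, N6, C7, C8, and C8 is bonded back to N3. Three nitrogen atoms stand side by side in this ring, each with its substituent in place: acetyl on N3, methyl on N2, methyl on N6. The formal charges of the azimine are absent from the drawn product. C7 remains a methylene group, now between N6 and C8. C8 now bears N3, C7, the acetoxy oxygen and one hydrogen, and it is drawn as a stereocentre. No bond within the acetyl, acetoxy or methyl groups changes as drawn. At the saddle point the five reacting atoms N3, N2, N6, C7 and C8 form a ring, in the exo arrangement. At B3LYP-D3(BJ)/def2-SVP in the gas phase: electronic energies, counted from the complex of the two partners; a bond's progress is the share made of its change in Wiberg bond order between the path's two ends. The step has a barrier of 18.4 kcal/mol and a reaction energy of -27.7 kcal/mol. At the saddle point N6-C7 measures 2.04 Å (bond order 0.44) and N3-C8 measures 2.17 Å (bond order 0.33). There the two forming bonds have come 38% of their way on the mean; in its class, 45 steps computed alike, the median is 39% and eight of ten lie between 35% and 41%: this step lies inside that span. Of these steps the half with a reaction energy of -26.9 kcal/mol or under has its saddle points at a median of 38%, the other half at 40%: in this class the bonds have come less far at the saddle points of the more downhill steps; this step is of the more downhill half. Three classes, computed alike and ordered by their median reaction energies, each with that median and, behind it, the median of how far the bonds have come at its saddle points: an allylboration of an aldehyde, 67 steps: -36.4 kcal/mol, 38%; this step's class, 45 steps: -26.9 kcal/mol, 39%; an ester pyrolysis (syn elimination of an acid from a carboxylic or carbonic ester), 54 steps: +9.6 kcal/mol, 53%. On a next step of this step's class allow for 4 points to either side of the class's median: eight of ten or more of its steps lie within that; less far the more downhill that next step is.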